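`[F:6][C:5][F:7].c1ccc(O[C:4]#[C:9]c2ccccc2)cc1`

Bonds to make: C5-C4 and C5-C9, in `[F:6][C:5][F:7].c1ccc(O[C:4]#[C:9]c2ccccc2)cc1>>c1ccc(O[C:4]2=[C:9](c3ccccc3)[C@@:5]2([F:6])[F:7])cc1`. Bonds to break outright: none as drawn. As drawn, from left to right, this step is an addition of a singlet carbene to an alkyne (a cyclopropene forms).

Left partner: `[F:6][C:5][F:7]`, difluorocarbene, three atoms in all. C5 is the entire carbon skeleton of this molecule, and F6 and F7 are its only substituents, each on a single bond. There is no hydrogen in it. C5 carries two bonds as drawn and ends the step with four.

Right partner: `c1ccc(O[C:4]#[C:9]c2ccccc2)cc1`. The alkyne unit is C4-C9, and each end carries one substituent, with no hydrogen on either carbon. C4 bears the oxygen of a phenoxy group, and that oxygen links C4 to a benzene ring. C9 bears a phenyl ring directly, carbon to carbon. The two ends of the triple bond therefore differ as drawn: oxygen on one, carbon on the other.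

Now the change itself. C5 attaches to both alkyne carbons in the same step, and C4-C9 is drawn triple on the left and double on the right. Nothing leaves: every atom of both partners ends up in the one product. New in that product, `[F:6][C:5]1([F:7])[C:4](Oc2ccccc2)=[C:9]1c1ccccc1`: the three-membered ring of C4, C5 and C9, with C5 as the ring carbon bearing both fluorines, C4 bearing the phenoxy group and C9 the phenyl ring.

Geometries from B3LYP-D3(BJ)/def2-SVP; on them electronic energies in the gas phase, barriers from the complex of the two partners. The barriers here count from the complex to which the two molecules first bind: at B3LYP-D3(BJ)/def2-SVP it lies 5.6 kcal/mol below them, and from them the barrier would read -2.7 kcal/mol, a negative number. Keep basis-set superposition in mind: with a double-zeta basis, partners that sit close use each other's basis functions, so the complex and the saddle point both come out a few kcal/mol too low relative to the separated molecules. The barrier of this step: 2.9 kcal/mol at B3LYP-D3(BJ)/def2-SVP; 6.2 kcal/mol at ωB97M-V/def2-TZVP; the move, +3.3 kcal/mol. The class's own record, 111 steps computed alike: a median move of +3.5 kcal/mol, eight of ten from +2.4 kcal/mol to +5.5 kcal/mol: this step lies inside that span. In eight of ten or more of these steps the class's median, added to the barrier at B3LYP-D3(BJ)/def2-SVP, gave the barrier at ωB97M-V/def2-TZVP to within 2.0 kcal/mol: on a next step of the class computed alike allow for that much. On this step itself 2.9 kcal/mol with the median added gives 6.4 kcal/mol, 0.2 kcal/mol from the 6.2 kcal/mol at ωB97M-V/def2-TZVP: within that allowance; taken as it is, the barrier at B3LYP-D3(BJ)/def2-SVP misses that at ωB97M-V/def2-TZVP by 3.3 kcal/mol; this step is one of the 111 steps counted.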